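The question is how high the barrier of the step `CCC(=O)[N-:9][N+:1](C)=[CH2:2].CS[C:7]#[C:4]C>>CCC(=O)[N:9]1[N:1](C)[CH2:2][C:4](C)=[C:7]1SC` stands and what that figure depends on.

As drawn, C2 is a methylene end joined by a double bond to N1, which carries a methyl group and a formal positive charge. N9 next to it carries the formal negative charge and an acyl group. In the alkyne, C7 bears a methylthio group and C4 bears a methyl group. The new bonds are C2-C4 and N9-C7, while C2-N1 drops to a single bond and C4-C7 drops to a double bond. The product holds a five-membered ring.

As drawn, from left to right, this step is a 1,3-dipolar cycloaddition of an azomethine imine to an alkyne.

From the structures one would expect a good electronic match between the two molecules. The forecaster reasoned that this match and the reactivity of the dipole should push the barrier down. It expected a cost from bond formation at two substituted alkyne carbons, and it expected a further cost from the acyl stabilization of the dipole. For the reaction energy, the forecaster reasoned that a triple bond and the pi system of the dipole should turn into two new sigma bonds and a conjugated ring double bond. It expected the step to release energy, and it expected the loss of dipole stabilization to offset that only in part.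

A number needs a convention first: unless something else is named, an energy here is an electronic energy at ωB97M-V/def2-TZVP on geometries from B3LYP-D3(BJ)/def2-SVP in the gas phase and a barrier is counted from the separated molecules.

On that footing the calculation gives a barrier of 14.0 kcal/mol above the separated molecules, in electronic energy at ωB97M-V/def2-TZVP//B3LYP-D3(BJ)/def2-SVP in the gas phase.

The blind forecast of 19.0 kcal/mol for the barrier in electronic energy above the separated molecules at ωB97M-V/def2-TZVP//B3LYP-D3(BJ)/def2-SVP in the gas phase proved 5.0 kcal/mol too high.

A second starting point exists, and the same saddle point then carries a barrier of 16.0 kcal/mol above the complex of the two partners, in electronic energy at ωB97M-V/def2-TZVP//B3LYP-D3(BJ)/def2-SVP in the gas phase.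

The distance between the two starting points can also be read at the level of the geometries.

Counted from the complex of the two partners the barrier in electronic energy at B3LYP-D3(BJ)/def2-SVP in the gas phase is 4.5 kcal/mol higher than counted from the separated molecules.

One caution: in a basis of this size each partner borrows the other's basis functions once the two are close, which lowers the complex and the transition state by a few kcal/mol against the separated molecules (basis-set superposition).

The next variable is the level of theory, with the structures held fixed.

Side by side, one set of structures, the saddle point and the minima on both sides as optimised at B3LYP-D3(BJ)/def2-SVP, gives a barrier in electronic energy above the separated molecules in the gas phase of 8.3 kcal/mol at B3LYP-D3(BJ)/def2-SVP, 7.5 kcal/mol at B3LYP-D3(BJ)/6-31G(d), 12.3 kcal/mol at ωB97X-D/def2-SVP, 14.5 kcal/mol at ωB97X-D/def2-TZVP and 14.0 kcal/mol at ωB97M-V/def2-TZVP.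

Measured against the level of the geometries, in electronic energy in the gas phase, the change from B3LYP-D3(BJ)/def2-SVP to B3LYP-D3(BJ)/6-31G(d)//B3LYP-D3(BJ)/def2-SVP moves the barrier, counted from the separated molecules, by 0.8 kcal/mol: the two values count as about the same.

A change of functional comes next, and in electronic energy in the gas phase, the change from B3LYP-D3(BJ)/def2-SVP to ωB97X-D/def2-SVP//B3LYP-D3(BJ)/def2-SVP raises the barrier, counted from the separated molecules, by 4.0 kcal/mol.

A third comparison completes the set: in electronic energy in the gas phase, the change from B3LYP-D3(BJ)/def2-SVP to ωB97X-D/def2-TZVP//B3LYP-D3(BJ)/def2-SVP raises the barrier, counted from the separated molecules, by 6.2 kcal/mol.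

The step leads to a reaction energy that comes to -55.0 kcal/mol between the minima at the two ends of the path, in electronic energy at ωB97M-V/def2-TZVP//B3LYP-D3(BJ)/def2-SVP in the gas phase.

The geometry's own level gives a reaction energy that comes to -53.8 kcal/mol between the minima at the two ends of the path, in electronic energy at B3LYP-D3(BJ)/def2-SVP in the gas phase.

The last figure is a reaction energy that comes to -60.7 kcal/mol between the separate, relaxed molecules of the two sides, in electronic energy at ωB97M-V/def2-TZVP//B3LYP-D3(BJ)/def2-SVP in the gas phase.

The blind forecast of -50.0 kcal/mol for the reaction energy in electronic energy between the separate, relaxed molecules of the two sides at ωB97M-V/def2-TZVP//B3LYP-D3(BJ)/def2-SVP in the gas phase proved 10.7 kcal/mol too high.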